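Look at the two reactions with me, and begin with the drawings. You have the five-membered ring `Cl[C:9]1=[CH:4][CH:7]=[CH:2]C1`, with its chlorine on C9 and a bare ring carbon at the far terminus, C2. Its partner is `[CH2:5]=[CH:6]C#N` in the cyano member and `[CH2:5]=[CH:6]C=O` in the formyl member. Which bonds must change? Two bonds form, C9-C5 and C2-C6. C4-C7 rises to a double bond, while C9-C4, C7-C2 and C5-C6 each drop to a single bond. And what has been changed between the two reactions? Just the group on C6, a cyano group in one and a formyl group in the other. Where does that group sit? Directly on a reacting atom, one that gains a bond to C2.

Before any number, what would one expect from the structures alone? The forecaster reasoned that the barrier would depend mainly on the pull of this group on the electrons of the alkene. It expected a formyl group to pull harder than a cyano group. The forecaster argued that a better endo contact would add to this for the formyl group. The forecaster concluded that the formyl member would have the lower barrier. It guessed a definite size for the gap as well.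

The level is ωB97M-V/def2-TZVP//B3LYP-D3(BJ)/def2-SVP in the gas phase and the energies are given in electronic energy, unless something else is named; a barrier is counted from the separated molecules. The blind forecast that the formyl member would have the lower barrier holds: the barrier in electronic energy above the separated molecules at ωB97M-V/def2-TZVP//B3LYP-D3(BJ)/def2-SVP in the gas phase for the cyano member, 14.4 kcal/mol, is higher than that for the formyl member, 13.1 kcal/mol. As for the size of the gap, the blind forecast of 2.5 kcal/mol for the gap by which the formyl member would lie below the other, both barriers taken in electronic energy above the separated molecules at ωB97M-V/def2-TZVP//B3LYP-D3(BJ)/def2-SVP in the gas phase, came out 1.2 kcal/mol too large, which counts as a hit. What, then, does exchanging the group do to the barrier? The barrier in electronic energy above the separated molecules at ωB97M-V/def2-TZVP//B3LYP-D3(BJ)/def2-SVP in the gas phase of the cyano member lies 1.3 kcal/mol above that of the formyl member.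

Now open up the two transition states, and you need one more convention for that: by bond order is meant the Wiberg bond order in the IAO basis, by charge the IAO charge, at B3LYP-D3(BJ)/def2-SVP. Start at the atom that carries the group: how far has C2-C6 come? The share of its change in bond order that C2-C6 has made at the transition state of the cyano member, 32%, is larger than that at the transition state of the formyl member, 26%. And what about the other new bond, C9-C5, and the charges on the four carbons that close the ring? The two members are about the same in the share of its change in bond order that C9-C5 has made, the charge on C9, the charge on C2, the charge on C5 and the charge on C6, all at the transition state. Look inside the formyl member on its own, and C9-C5 is further along than C2-C6 at the transition state of the formyl member. Where do the two structures stand along the path? The transition state is early in both members.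

Where does the step end? The reaction energy in electronic energy between the separate, relaxed molecules of the two sides at ωB97M-V/def2-TZVP//B3LYP-D3(BJ)/def2-SVP in the gas phase for the cyano member, -32.7 kcal/mol, is lower than that for the formyl member, -30.2 kcal/mol. And what do the two barriers look like with the method that produced the geometries? The barrier in electronic energy above the separated molecules at B3LYP-D3(BJ)/def2-SVP in the gas phase for the formyl member, 7.1 kcal/mol, is lower than that for the cyano member, 9.3 kcal/mol.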